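We start with the drawing on the board: `C[N-:3][N+:9]#[C:4]C(F)(F)F.c1coc(C[C:1]#[CH:2])n1>>C[n:3]1[n:9][c:4](C(F)(F)F)[cH:2][c:1]1Cc1ncco1`. The forecaster thought first of the energy that this ring closure would release. The step drawn here, read from left to right, is a 1,3-dipolar cycloaddition of a nitrile imine to an alkyne. Partner A is `C[N-:3][N+:9]#[C:4]C(F)(F)F`, which bears N3, C4 and N9, and partner B is `[CH:2]#[C:1]Cc1ncco1`, which bears C1 and C2.

Let us read the drawing slowly before we go on. Partner A carries a methyl group on N3 and a trifluoromethyl group on C4, with N9 between them. Partner B is a terminal alkyne, with hydrogen on C2 and a methylene on C1 that leads to the oxazole ring. Two bonds must form, C4-C2 and N3-C1, and a ring of five atoms closes. In the product, N9 stands between N3 and C4 in that ring. The oxazole ring appears unchanged on both sides of the arrow.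

The forecaster reasoned that a pi bond and the cumulated bonding of the dipole would give way to two sigma bonds. The forecaster concluded that the step should release much energy and that the transition state should come early, with long forming bonds. The trifluoromethyl group should pull electron density out of the dipole and should lower its empty orbital. The alkyne should act as a donor through its filled pi orbital, and the forecaster pictured that orbital meeting the dipole's empty one. The forecaster assumed the larger coefficient of the empty orbital on C4. The forecaster reasoned that C2 would pair with C4 for that reason. C4-C2 should then be the shorter forming bond, and N3-C1 should remain the longer one. The forecaster judged nitrile imines to be reactive dipoles and expected a low barrier in the gas phase. Next the forecaster guessed one figure for the barrier and one length for each forming bond.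

Now we turn to the calculation. Energies are given in enthalpy at ωB97M-V/def2-TZVP//B3LYP-D3(BJ)/def2-SVP in the gas phase and a barrier is counted from the separated molecules, unless something else is named. The path runs in one stage. Overall, the two sides of the arrow stand apart by a reaction energy of -116.3 kcal/mol at ωB97M-V/def2-TZVP//B3LYP-D3(BJ)/def2-SVP in the gas phase, in enthalpy, between the separate, relaxed molecules of the two sides. How high is the climb on the way there? The calculation gives a 6.2 kcal/mol barrier at ωB97M-V/def2-TZVP//B3LYP-D3(BJ)/def2-SVP in the gas phase, in enthalpy, above the separated molecules. The blind forecast of 12.5 kcal/mol for the barrier in enthalpy above the separated molecules at ωB97M-V/def2-TZVP//B3LYP-D3(BJ)/def2-SVP in the gas phase turned out 6.3 kcal/mol too high.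

Next we ask what each partner pays to reach its shape at the saddle point. The electronic distortion energy of partner B at B3LYP-D3(BJ)/def2-SVP in the gas phase, 4.3 kcal/mol, is smaller than that of partner A, 10.2 kcal/mol. Against that stands an electronic interaction energy of -14.2 kcal/mol between the two distorted partners at the transition state at B3LYP-D3(BJ)/def2-SVP in the gas phase.

How far apart are the reacting atoms at that point? The optimised structure has a C4-C2 distance of 2.25 Å at the transition state. The forecast of 2.20 Å for C4-C2 turned out 0.05 Å too short, which counts as a hit. For the other new bond, the same structure has an N3-C1 distance of 2.58 Å. The forecast of 2.55 Å for N3-C1 turned out 0.03 Å too short, which counts as a hit. For scale, the finished ring has a C4-C2 distance of 1.41 Å at the product end of the path and an N3-C1 distance of 1.37 Å.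

Distances alone leave us wanting a second measure, so we bring in the electrons. The charges are IAO charges and the bond orders are of Wiberg's kind, in the IAO basis, at B3LYP-D3(BJ)/def2-SVP. The new bonds appear as C4-C2 with a bond order of 0.24 at the transition state and N3-C1 with a bond order of 0.14. The bonds that the partners bring along show N9-N3 with a bond order of 1.58, C4-N9 with a bond order of 1.96 and C2-C1 with a bond order of 2.65. C4-C2 has covered 18% of the way to its product bond order, and N3-C1 has covered 12% of the way to its product bond order. On average the two forming bonds stand at 15% of their change in bond order. Beside these figures we write a synchronicity of 0.78 at the transition state.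

One question is left on the board: where the saddle point stands along the path. The blind forecast that the transition state would be early holds: the transition state is early.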